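Here is our step on the board: `Fc1cc(-c2nc(-c3ccc(-c4ccsc4)cc3)no2)c(F)[c:6]([O-:9])c1F.[CH3:2][Br:8]>>Fc1cc(-c2nc(-c3ccc(-c4ccsc4)cc3)no2)c(F)[c:6]([O:9][CH3:2])c1F.[Br-:8]`. On the left, O9 carries the formal negative charge and is bonded to the ring carbon C6. Both ring carbons next to C6 bear a fluorine, and next to one of those two stands the carbon that bears the oxadiazole ring. In the other partner, C2 carries three hydrogens and Br8. Between the two sides, O9-C2 forms and C2-Br8 breaks, and Br8 appears on the right as an anion. The drawing shows a halide displacement at carbon by an aryloxide.

How high is the barrier of this step? Which kind of energy do we mean when we quote it, and where do we place the zero? We begin with our convention: barriers start from the isolated molecules, in gas-phase electronic energy, unless noted. A neural network potential named OrbMol v2 provided coordinates and energies. On that footing this step has a barrier of 6.8 kcal/mol above the separate molecules, in electronic energy. One initial conformer stands behind the barrier.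

What do we find when we change the kind of energy? We go straight to the far end of what we have, and here free energy (298 K, 1 atm, low modes after Grimme) in place of electronic energy lifts the barrier counted from the separated molecules by 12.1 kcal/mol. The treatment of low modes after Grimme gives each vibration an entropy between that of a harmonic oscillator and that of a free rotor, the softer the vibration the closer to the rotor, while zero-point energy and enthalpy stay harmonic. In these terms this step carries a barrier of 18.9 kcal/mol above the isolated molecules, in free energy.

Where else can we place the zero? The reactant side offers a second candidate, the minimum that the two partners form with each other. The electronic barrier is 8.8 kcal/mol higher from the complex of the two partners than from the isolated molecules. With that zero the saddle point stands at a barrier of 15.6 kcal/mol above the partners' complex, in electronic energy. Its counterpart for the other kind of energy is a barrier of 17.3 kcal/mol above the complex of the two partners, in free energy. The potential approximates ωB97M-V/def2-TZVPD.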